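At the top of the climb, how much of the new ring is in place? The step as drawn is `FC(F)(F)[C:2]#[N+:9][O-:5].O=[N+]([O-])c1ccc([N:6]=[C:8]=O)cc1>>O=[N+]([O-])c1ccc(-[n:6]2[c:2](C(F)(F)F)[n:9][o:5][c:8]2=O)cc1`. The step drawn here, read from left to right, is a 1,3-dipolar cycloaddition of a nitrile oxide to an isocyanate. Partner A is `[O-:5][N+:9]#[C:2]C(F)(F)F`, which bears C2, O5 and N9, and partner B is `O=[C:8]=[N:6]c1ccc([N+](=O)[O-])cc1`, which bears N6 and C8.

Start with what the drawing tells us. In partner A, C2 carries a trifluoromethyl group and is triple-bonded to N9, which bears a formal plus charge. N9 is joined to O5, which bears a formal minus charge. In partner B, N6 is double-bonded to C8, and C8 also has a double bond to an oxygen that stays outside the reaction. N6 carries a benzene ring with a nitro group on the opposite corner.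

Two bonds have to form, C2-N6 and O5-C8, and nothing is drawn as breaking. The product holds a five-membered ring. Going round it, we meet N6, C2, N9, O5 and C8. N6-C8 drops to a single bond, and C2-N9 is drawn triple on the left and double on the right.

So what does the saddle point look like? The optimised structure has 2.09 Å for C2-N6 and 2.16 Å for O5-C8 at the transition state. For comparison, the finished ring has a C2-N6 distance of 1.38 Å at the product end of the path and an O5-C8 distance of 1.37 Å.

Distances alone give no direct measure of progress, so we turn to bonding. By bond order is meant the Wiberg bond order in the IAO basis, by charge the IAO charge, at B3LYP-D3(BJ)/def2-SVP. How far has each new bond come? The saddle point carries a C2-N6 bond order of 0.30 at the transition state and an O5-C8 bond order of 0.22. The bonds already present in the partners stand at an N9-O5 bond order of 1.38, a C2-N9 bond order of 2.11 and an N6-C8 bond order of 1.65. C2-N6 stands at 26% of its change in bond order, and O5-C8 stands at 22% of its change in bond order. C2-N6 and O5-C8 are about equally far along at the transition state, with a synchronicity of 0.90 at the transition state. On average the two forming bonds stand at 24% of their change in bond order at the transition state. The saddle point is early. The path runs in one stage.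

Does the motion over the top involve both new bonds? The saddle point has a single imaginary frequency of 465i cm-1. In that mode, C2-N6 makes up 48% of the stretching of the two forming bonds in the imaginary mode, and O5-C8 makes up 52% of the stretching of the two forming bonds in the imaginary mode.

Which partner gives electrons on the way up? Partner B has given up 0.03 e of charge at the transition state, and partner A has taken up 0.03 e of charge at the transition state.

Now the cost. Energies are given in enthalpy at ωB97M-V/def2-TZVP//B3LYP-D3(BJ)/def2-SVP in the gas phase and a barrier is counted from the complex of the two partners, unless something else is named. What does it take to bend each molecule into shape? The calculation finds an electronic distortion energy of partner A of 26.2 kcal/mol at B3LYP-D3(BJ)/def2-SVP in the gas phase. Partner B asks for an electronic distortion energy of partner B of 13.2 kcal/mol at B3LYP-D3(BJ)/def2-SVP in the gas phase. Against these stands an electronic interaction energy of -18.6 kcal/mol between the two distorted partners at the transition state at B3LYP-D3(BJ)/def2-SVP in the gas phase. The 26.2 kcal/mol of electronic energy to distort partner A, the 13.2 kcal/mol of electronic energy to distort partner B and the electronic interaction energy of -18.6 kcal/mol between them add up to the barrier of 20.8 kcal/mol in electronic energy above the separated molecules at B3LYP-D3(BJ)/def2-SVP in the gas phase.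

How high is the step itself? The climb comes out as a barrier of 28.0 kcal/mol in enthalpy above the complex of the two partners at ωB97M-V/def2-TZVP//B3LYP-D3(BJ)/def2-SVP in the gas phase. And where does it end? The ring closes with a reaction energy of -47.8 kcal/mol in enthalpy between the minima at the two ends of the path at ωB97M-V/def2-TZVP//B3LYP-D3(BJ)/def2-SVP in the gas phase.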